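Bonds to make and bonds to break, by atom label, come straight off this scheme: `C[c:11]1[n:6][n:3][cH:5][n:10][n:4]1.C/[CH:1]=[CH:9]/C>>C[C@@:11]12[N:6]=[N:3][C@@H:5]([N:10]=[N:4]1)[C@@H:9](C)[C@@H:1]2C`. As drawn, from left to right, this step is a Diels-Alder reaction of an azine with an alkene.

On the left stand two molecules. One is a tetrazine, a six-membered ring of four nitrogens and two carbons, carrying one methyl group. The other is butene, drawn trans, a chain of four carbons with its double bond in the middle.

Walk round the ring and the atoms run C11, N6, N3, C5, N10, N4 and back to C11. So the two ring carbons C11 and C5 stand opposite each other. C11 is flanked by N4 and N6, and C5 by N3 and N10. The methyl group of the ring sits on C11, and C5 holds a hydrogen. On the alkene, C1 and C9 are the two ends of the double bond, and each holds one hydrogen and one methyl group. That puts three methyl groups on the reacting carbons, one each on C11, C1 and C9. C5 is the one reacting carbon with none.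

Now the bond work. C11-C1 forms. C5-C9 forms. These two new carbon-carbon bonds tie the alkene carbons to the opposite corners of the ring. C1-C9 drops to a single bond. In the ring, C11-N4 drops to a single bond, C11-N6 drops to a single bond, N10-C5 drops to a single bond and N3-C5 drops to a single bond. N4-N10 rises to a double bond, and N6-N3 rises to a double bond as well. Nothing is cut outright: the six ring atoms stay linked in their old sequence, and no atom leaves in this step.

The product is a cage. Its two bridgehead carbons, C11 and C5, are joined by three bridges of two atoms each: N6 and N3, N4 and N10, C1 and C9. Two bridges carry a nitrogen-nitrogen double bond. The third is the former alkene pair, joined by a single bond, with a methyl group on each carbon. The ring's methyl group stays on C11 and the hydrogen stays on C5. All four of C11, C5, C1 and C9 are drawn as stereocentres in the product.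

Energies are electronic, at B3LYP-D3(BJ)/def2-SVP in the gas phase, counted from the complex of the two partners; how far a bond has come means the share made of its change in Wiberg bond order between the path's two ends. The barrier comes to 18.0 kcal/mol, the reaction energy to -14.0 kcal/mol. At the saddle point C11-C1 measures 2.20 Å (bond order 0.35) and C5-C9 measures 2.10 Å (bond order 0.39). 40%: so far, on the mean, the two forming bonds have come at the saddle point; over 210 steps of the class, computed alike, the median is 42%, and the middle eight tenths run from 39% to 44%: this step lies at the lower edge of that span, within a point of its end. These steps split at their median reaction energy, -7.0 kcal/mol: the more downhill half has its saddle points at a median of 41%, the other half at 43%: in this class the bonds have come less far at the saddle points of the more downhill steps; this step is of the more downhill half. Three classes, computed alike and ordered by their median reaction energies, each with that median and, behind it, the median of how far the bonds have come at its saddle points: 46 steps of the kind a 1,3-dipolar cycloaddition of a nitrile ylide to an alkyne: -91.5 kcal/mol, 16%; 657 steps of the kind a 1,3-dipolar cycloaddition of a diazo compound to an alkene: -23.3 kcal/mol, 34%; this step's own class, 210 steps: -7.0 kcal/mol, 42%. Eight of ten or more of the steps of this step's class keep within 3 points of its median; allow for as much on a next step of the class; less far the more downhill that next step is. With the geometries unchanged, a better level, ωB97M-V/def2-TZVP, gives this step a reaction energy of -19.9 kcal/mol. At ωB97M-V/def2-TZVP the median reaction energy for this step's class would be about -13 kcal/mol in place of -7.0 kcal/mol. At ωB97M-V/def2-TZVP the median reaction energy for the 1,3-dipolar cycloaddition of a diazo compound to an alkene would be about -31 kcal/mol in place of -23.3 kcal/mol.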